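Bonds come at the start. I write the step down: `CC[C:4]#[N+:6][CH2-:3].CN(C)C(=O)C[C:5]#[CH:9]>>CC[C:4]1=[N:6][CH2:3][CH:9]=[C:5]1CC(=O)N(C)C`. Two bonds form, C4-C5 and C3-C9. Nothing drawn breaks. C5-C9 drops to a double bond, and so does C4-N6. C4 carries the ethyl group. C5 carries the methylene that leads to the dimethylamide group. C3 is the methylene end of the ylide, and C9 is the terminal alkyne carbon. The product holds a five-membered ring with one nitrogen in it.

As drawn, from left to right, this step is a 1,3-dipolar cycloaddition of a nitrile ylide to an alkyne.

Now my questions. How high is the saddle point of this step? Which energy do I mean when I say barrier? From where do I count it? I take them in that order, and I fix one convention ahead of any number. I settle it now: unless the sentence names something else, read every energy as electronic energy at ωB97M-V/def2-TZVP on geometries from B3LYP-D3(BJ)/def2-SVP in the gas phase and every barrier as measured from the separated molecules.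

The step has a barrier that comes to 4.8 kcal/mol above the separated molecules, in electronic energy at ωB97M-V/def2-TZVP//B3LYP-D3(BJ)/def2-SVP in the gas phase. That is my bare number, and I add one term at a time. Zero-point vibration goes in now. With it I have a barrier that comes to 5.8 kcal/mol above the separated molecules, in electronic energy with zero-point energy at ωB97M-V/def2-TZVP//B3LYP-D3(BJ)/def2-SVP in the gas phase.

Enthalpy is my next kind of energy. The enthalpy of activation is the enthalpy of the transition state minus the enthalpy of the point from which the count starts. The calculation arrives at a barrier that comes to 5.5 kcal/mol above the separated molecules, in enthalpy at ωB97M-V/def2-TZVP//B3LYP-D3(BJ)/def2-SVP in the gas phase.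

The step now stands at a barrier that comes to 17.8 kcal/mol above the separated molecules, in free energy (harmonic, 1 atm) at ωB97M-V/def2-TZVP//B3LYP-D3(BJ)/def2-SVP in the gas phase. I also want that change of kind as one number. At B3LYP-D3(BJ)/def2-SVP in the gas phase, free energy (harmonic, 1 atm) in place of electronic energy raises the barrier, counted from the separated molecules, by 13.0 kcal/mol.

The low modes are my next item. Treating them the Grimme way, I reach a barrier that comes to 19.0 kcal/mol above the separated molecules, in free energy (low modes after Grimme, 1 atm) at ωB97M-V/def2-TZVP//B3LYP-D3(BJ)/def2-SVP in the gas phase. The standard state remains. With the harmonic treatment I get a barrier that comes to 15.9 kcal/mol above the separated molecules, in free energy (harmonic, 1 M) at ωB97M-V/def2-TZVP//B3LYP-D3(BJ)/def2-SVP in the gas phase. With the Grimme treatment I get a barrier that comes to 17.1 kcal/mol above the separated molecules, in free energy (low modes after Grimme, 1 M) at ωB97M-V/def2-TZVP//B3LYP-D3(BJ)/def2-SVP in the gas phase.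

Now the zero of the count. The two molecules also form a complex, and that minimum is a starting point of its own. From there I read a barrier that comes to 10.2 kcal/mol above the complex of the two partners, in electronic energy at ωB97M-V/def2-TZVP//B3LYP-D3(BJ)/def2-SVP in the gas phase. In free energy I read a barrier that comes to 12.8 kcal/mol above the complex of the two partners, in free energy (harmonic, 1 atm) at ωB97M-V/def2-TZVP//B3LYP-D3(BJ)/def2-SVP in the gas phase.

How far apart do the two zeros lie? Counted from the complex of the two partners the barrier in electronic energy at B3LYP-D3(BJ)/def2-SVP in the gas phase is 8.0 kcal/mol higher than counted from the separated molecules. The depth of the complex is no sharp number here: in a double-zeta basis close partners borrow each other's basis functions, and that lowers both the complex and the transition state by a few kcal/mol against the separated molecules.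

Where does the step lead? The path ends with a reaction energy of -91.9 kcal/mol between the minima at the two ends of the path, in electronic energy at ωB97M-V/def2-TZVP//B3LYP-D3(BJ)/def2-SVP in the gas phase. The calculation also has a reaction energy of -87.1 kcal/mol between the minima at the two ends of the path, in electronic energy at B3LYP-D3(BJ)/def2-SVP in the gas phase.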